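The bonds to make and break carry their atom labels in the drawing: `O=C1CC[N+:5](=[CH2:2])[N-:7]1.C[Se][CH:6]=[CH2:1]>>C[Se][C@H:6]1[N:7]2C(=O)CC[N:5]2[CH2:2][CH2:1]1`. The step drawn here, read from left to right, is a 1,3-dipolar cycloaddition of an azomethine imine to an alkene. The azomethine imine `[CH2:2]=[N+:5]1CCC(=O)[N-:7]1` is a five-membered ring of a carbonyl carbon, two methylene carbons and the two bonded nitrogens N5 and N7. N7 carries the formal negative charge and is bonded to the carbonyl carbon. N5 carries the formal positive charge and is double-bonded to C2, a methylene end outside the ring. The alkene `[CH2:1]=[CH:6][Se]C` has two carbons: C6 bears a methylseleno group and one hydrogen, and C1 is a methylene end. Two bonds form. C2-C1 forms between the two methylene ends, and N7-C6 forms between the negatively charged nitrogen and the carbon bearing selenium. C2-N5 drops to a single bond, and C1-C6 drops to a single bond. The product `C[Se][C@@H:6]1[CH2:1][CH2:2][N:5]2CCC(=O)[N:7]12` holds a new five-membered ring of N5, C2, C1, C6 and N7, which shares N5 and N7 with the original ring. Both nitrogens are neutral in it, and C6 is now a stereocentre bearing the methylseleno group, one hydrogen, C1 and N7. One level throughout, B3LYP-D3(BJ)/def2-SVP, gas phase, geometries and harmonic frequencies included; in this class two molecules meet at the saddle point; each barrier is taken from the separated molecules. The transition state computed for this step is the endo one; the exo one lies lower in energy. Vibrations keep half a quantum each even at absolute zero: the zero-point energy; its change on the way to the saddle point goes into the barrier. This step's barrier: 2.3 kcal/mol in electronic energy, 3.8 kcal/mol with zero-point energy; the correction is +1.5 kcal/mol. 339 of this class's steps give a median correction of +1.6 kcal/mol; their middle four fifths span +1.2 kcal/mol to +1.8 kcal/mol; the step told here lies inside that range. The class's lesson for a further step: electronic barrier plus 1.6 kcal/mol for the barrier with zero-point energy; a margin of 0.4 kcal/mol covered at least four in five counted steps. Here: 3.9 kcal/mol by the sum, 3.8 kcal/mol by the calculation: 0.1 kcal/mol apart, inside the margin.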